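`Fc1cc[c:8](=[O:9])[nH:1]n1.[OH2:3]`

Two bonds have to form, H1-O3 and O9-H3, and two have to break, H1-N1 and O3-H3. C8-O9 drops to a single bond. The reaction as drawn is `Fc1cc[c:8](=[O:9])[nH:1]n1.[OH2:3]>>Fc1cc[c:8]([OH:9])[n:1]n1.[OH2:3]`.

The ring of `[O:9]=[c:8]1ccc(F)n[nH:1]1` has six atoms, two of them neighbouring nitrogens. N1 is one of these and carries H1; C8 is bonded to N1 and carries O9 as a carbonyl oxygen; a fluorine sits on the carbon beside the other nitrogen. The water molecule `[OH2:3]` holds H3 on O3. In `[OH:9][c:8]1ccc(F)n[n:1]1` the former H3 sits on O9 and N1 has lost H1, and `[OH2:3]` is a water molecule again, now with the former H1 on O3.

As drawn, from left to right, this step is a tautomerisation by a 1,3-proton shift over one relay molecule.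

Two conventions carry through everything that comes next. Bond orders are Wiberg bond orders in the IAO basis and charges are IAO charges. Energies are given in electronic energy at B3LYP-D3(BJ)/ma-def2-SVP (with p functions on hydrogen) in a conductor-like polarizable continuum model of water and a barrier is counted from the complex of the two partners, unless something else is named; the geometries were optimised in that medium too.

The atoms to look at are H1 and H3, the two hydrogens that change partners. In the calculation, 23% of the way along the stretch of the path in which the bonds change, the electronic energy at B3LYP-D3(BJ)/ma-def2-SVP (with p functions on hydrogen) in a conductor-like polarizable continuum model of water lies 4.1 kcal/mol above the complex of the two partners; H1-O3 measures 1.65 Å (bond order 0.13), O9-H3 measures 1.58 Å (0.16), H1-N1 measures 1.04 Å (0.75), O3-H3 measures 1.00 Å (0.71).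

Where on the stretch of the path does the transition state lie? 53% of the stretch of the path in which the bonds change lies before the transition state.

How high is the barrier? The calculation finds a barrier that comes to 17.2 kcal/mol above the complex of the two partners, in electronic energy at B3LYP-D3(BJ)/ma-def2-SVP (with p functions on hydrogen) in a conductor-like polarizable continuum model of water. Beside it stands a barrier that comes to 18.3 kcal/mol above the complex of the two partners, in electronic energy at ωB97M-V/def2-TZVP//B3LYP-D3(BJ)/ma-def2-SVP (with p functions on hydrogen) in a conductor-like polarizable continuum model of water.

How far have the bonds at H1 and H3 come at that point? The four forming and breaking bonds have made 51% of their change in bond order at the transition state, on average: by that measure (under 40% early, over 60% late) it is central; where it lies on the way, in per cent of the stretch, is another measure.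

Which bond is further along there, H1-O3 or O3-H3? At the transition state, H1-O3 is further along than O3-H3. And of H1-N1 and O3-H3, which has moved on further? At the transition state, H1-N1 is further along than O3-H3. And how do O9-H3 and H1-N1 stand to each other? At the transition state, O9-H3 is less advanced than H1-N1.

H3 passes from O3 to O9. Do its two bonds change together or one after the other? Along the path O9-H3 and O3-H3 change together. Along the path the bonds change in one stage.

At what point do these two bonds reach the middle of their change? O9-H3 reaches half of its change at 56% of the stretch of the path in which the bonds change, and O3-H3 reaches half of its change at 57% of that stretch.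

Beyond the transition state, the atoms to look at on the computed path are N1 and O3, which lose H1 and H3. 96% of the way along the stretch of the path in which the bonds change, the electronic energy at B3LYP-D3(BJ)/ma-def2-SVP (with p functions on hydrogen) in a conductor-like polarizable continuum model of water lies 7.7 kcal/mol above the complex of the two partners; H1-O3 measures 1.00 Å (bond order 0.72), O9-H3 measures 1.01 Å (0.69), H1-N1 measures 1.73 Å (0.15), O3-H3 measures 1.63 Å (0.16). The step as a whole comes with a reaction energy of 6.8 kcal/mol between the minima at the two ends of the path, in electronic energy at B3LYP-D3(BJ)/ma-def2-SVP (with p functions on hydrogen) in a conductor-like polarizable continuum model of water.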